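The forecaster thought at once of a shift of the carbamoyl group from carbon to the neighbouring nitrogen. Let us put that on the board. We start from `[H]/N=C/[N:6](N)[CH2:5][C:1](N)=O`, where C1 is the carbonyl carbon of the amide, C5 is the methylene carbon and N6 is the nitrogen that also carries an amino group and the amidine carbon. We end at `[H]/N=C/[N@+:6](N)([C:1](N)=O)[CH2-:5]`. The C5-C1 bond breaks, the N6-C1 bond forms, and the three reacting atoms make a ring of three at the saddle point. As drawn, the product has a positive formal charge on N6, now with four substituents, and a negative formal charge on C5.

What would one make of this from the structures alone? The forecaster reasoned that separated charges in the gas phase should place the product high above the neutral reactant. It reasoned that a step so costly should have a late transition state. The forecaster argued that the carbonyl group could ease the migration somewhat through a bridged arrangement. It thought that the amidine group would draw density from the lone pair on the nitrogen, and that this would make the attack on the carbonyl carbon weaker. The forecaster judged that breaking a carbon-carbon bond to leave a poorly supported carbanion would remain the main cost. For the geometry, the forecaster expected the new bond to nitrogen to be close to finished, and it expected the old bond to carbon to be clearly stretched. The barrier was expected to be high on account of the charged product and the small bridged ring.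

Now we turn to what the calculation gives, geometry before energy. The saddle point shows 1.52 Å for N6-C1 and 2.04 Å for C5-C1 at the transition state. For reference, the calculation gives C5-C1 at 1.54 Å at the reactant end of the path, and at the other end it gives N6-C1 at 1.53 Å at the product end of the path. A word on conventions: charges are IAO charges and bond orders are Wiberg bond orders in the IAO basis, at B3LYP-D3(BJ)/def2-SVP. With that in place, N6-C1 stands at 93% of its change in bond order at the transition state, whereas C5-C1 stands at 64% of its change in bond order. On C5 the calculation finds a charge of -0.19 e on C5 at the reactant end of the path and then a charge of -0.51 e on C5 at the transition state. The saddle point has a single imaginary frequency of 391i cm-1, and of the stretching of the two forming and breaking bonds in the imaginary mode, C5-C1 makes up 98%. As for the course of the path, the path runs in one stage.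

Then the energies, and here we fix the convention: unless something else is named, an energy here is an electronic energy at ωB97M-V/def2-TZVP on geometries from B3LYP-D3(BJ)/def2-SVP in the gas phase, and a barrier is counted from the minimum at the reactant end of the path. The calculation gives a reaction energy of 71.7 kcal/mol in electronic energy between the minima at the two ends of the path at ωB97M-V/def2-TZVP//B3LYP-D3(BJ)/def2-SVP in the gas phase. For the climb it gives a barrier of 79.3 kcal/mol in electronic energy above the minimum at the reactant end of the path at ωB97M-V/def2-TZVP//B3LYP-D3(BJ)/def2-SVP in the gas phase.

We can now go through the items one at a time. On the position of the saddle point along the path: the blind forecast that the transition state would be late holds: this is a late transition state. On the bond that forms: the blind forecast of 1.70 Å for N6-C1 at the transition state came out 0.18 Å too long. On the bond that breaks: the forecast of 2.05 Å for C5-C1 came out 0.01 Å too long, which counts as a hit. On the height of the climb: the blind forecast of 58.0 kcal/mol for the barrier in electronic energy above the minimum at the reactant end of the path at ωB97M-V/def2-TZVP//B3LYP-D3(BJ)/def2-SVP in the gas phase came out 21.3 kcal/mol too low.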